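Note to self: start at the reactant end of the path, before any bond has started to change. The reaction as drawn: `CC[CH:9]=[N+:2]=[N-:4].COC(=O)[C:5]#[C:8]C(F)(F)F>>CC[C@@H:9]1[N:2]=[N:4][C:8](C(F)(F)F)=[C:5]1C(=O)OC`. The step drawn here, read from left to right, is a 1,3-dipolar cycloaddition of a diazo compound to an alkyne.

On the left stands the diazo compound, `CC[CH:9]=[N+:2]=[N-:4]`. Its carbon end, C9, holds one hydrogen and an ethyl group and is double-bonded to N2. N2 carries the formal plus charge and is double-bonded in turn to the terminal atom N4, which carries the formal minus charge. The chain to keep in mind here runs C9, N2, N4, and the two atoms that take up new bonds are its ends, C9 and N4.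

On the right stands the alkyne, `COC(=O)[C:5]#[C:8]C(F)(F)F`. Its two carbons, C5 and C8, are joined by a triple bond, and neither holds a hydrogen. C5 bears the methyl ester group, attached through the carbonyl carbon. C8 bears the trifluoromethyl group. The two alkyne carbons therefore carry different groups, and the labels say which end meets which: C9 goes to the ester-bearing C5, and N4 goes to the trifluoromethyl-bearing C8.

Now bond by bond. C9-C5 forms. N4-C8 forms. Those are the two new bonds, and nothing breaks outright. C9-N2 drops to a single bond. C5-C8 goes from a triple bond to a double bond as drawn. N2-N4 is drawn as a double bond at both ends of the path. The formal charges on N2 and N4 are gone from the drawn product.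

That product is `CC[C@@H:9]1[N:2]=[N:4][C:8](C(F)(F)F)=[C:5]1C(=O)OC`, a ring of five atoms, in the order C9, N2, N4, C8, C5. C9 is the one ring carbon with four single bonds: to N2, to C5, to its hydrogen and to its ethyl group, and it is drawn with a defined configuration. The ester group stays on C5, right beside the ethyl-bearing C9. The trifluoromethyl group stays on C8, right beside N4. At the saddle point, the reacting atoms C9, N2, N4, C8 and C5 form a ring of five atoms.

At B3LYP-D3(BJ)/def2-SVP in the gas phase: electronic energies, counted from the complex of the two partners; a bond's progress is the share made of its change in Wiberg bond order between the path's two ends. The barrier comes to 8.8 kcal/mol, the reaction energy to -55.5 kcal/mol. At the saddle point C9-C5 measures 2.33 Å (bond order 0.25) and N4-C8 measures 2.25 Å (bond order 0.26). The 233 steps of its class, computed alike, have a median of 27% for how far the two forming bonds have come at the saddle point, and eight of ten lie between 23% and 30%; here it is 23% on the mean: this step lies at the lower edge of that span. Up to a reaction energy of -44.0 kcal/mol, their median, these steps make up the more downhill half, with saddle points at a median of 25%; the other half at 28%: in this class the bonds have come less far at the saddle points of the more downhill steps; this step is of the more downhill half. Beside two other classes computed alike, from the most downhill on, each with its median reaction energy and the median of how far the bonds have come at its saddle points: this step's class, 233 steps: -44.0 kcal/mol, 27%; a transfer of two hydrogens from an amine borane to a carbonyl group, 97 steps: -15.3 kcal/mol, 38%; a loss of dihydrogen from a cyclohexa-1,4-diene to an arene, 45 steps: -3.4 kcal/mol, 47%.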